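`CC(C)(C)[N:4]=[N+:3]=[N-:2].C1[CH:8]=[CH:7]1>>CC(C)(C)[N:4]1[N:3]=[N:2][C@@H:7]2C[C@H:8]12`

`CC(C)[N:4]=[N+:3]=[N-:2].C1[CH:8]=[CH:7]1>>CC(C)[N:4]1[N:3]=[N:2][C@@H:7]2C[C@H:8]12`

The two reactions shown share their class: either one, taken from left to right as drawn, is a 1,3-dipolar cycloaddition of an azide to an alkene.

The single change between the two structures is the group on N4: a tert-butyl group in the tert-butyl member, an isopropyl group in the isopropyl member. On the left-hand side of each reaction stand two molecules: an organic azide with the nitrogen chain N4, N3, N2, and cyclopropene, whose three-membered carbon ring holds the double bond C8-C7. On the right-hand side stands one bicyclic molecule. In both members, the right-hand side has two bonds that the left-hand side lacks: N4-C8 and N2-C7. These two bonds close a five-membered ring of N4, N3, N2, C7 and C8; C7 and C8 also belong to the three-membered carbon ring. C8-C7 drops to a single bond, and N4-N3 drops to a single bond. The formal positive charge on N3 and the formal negative charge on N2 are gone. The changed group stands directly on N4, an atom whose bonds change, on both sides. Its attached carbon carries three methyl groups in the tert-butyl member, and two methyl groups and one hydrogen atom in the isopropyl member. On the left-hand side N4 is the end of the azide chain; on the right-hand side N4 is a ring atom bonded to N3 and C8.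

In the solvent model no structure is relaxed again: reactants and products stand as optimised in the gas phase; two reaction energies within 1.0 kcal/mol of each other are too close to call; otherwise the more negative one is named as the lower; the level B3LYP-D3(BJ)/def2-SVP and electronic energy are common to the four reaction energies; right-hand side less left-hand side, taken between the separate, relaxed molecules of the two sides: that is either member's reaction energy.

Taken in the gas phase, the reaction energy is -52.2 kcal/mol in the tert-butyl member's case and -53.5 kcal/mol in the isopropyl member's, so that the isopropyl member lies 1.3 kcal/mol lower.

For the reaction energy in a conductor-like polarizable continuum model of acetonitrile the calculation returns -54.2 kcal/mol for the tert-butyl member and -55.9 kcal/mol for the isopropyl member; the two differ by 1.7 kcal/mol, with the isopropyl member the lower.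

The difference, the isopropyl member's reaction energy less the tert-butyl member's, is itself a reaction energy: that of a formal exchange, the isopropyl member's reaction run forwards and the tert-butyl member's run backwards.

From the gas phase to the conductor-like model of acetonitrile, -2.0 kcal/mol is the shift of the tert-butyl member's reaction energy and -2.4 kcal/mol that of the isopropyl member's; that takes the difference from -1.3 kcal/mol to -1.7 kcal/mol: a change of 0.4 kcal/mol.

The count for this class covers 837 pairs built from 758 reactions: this change of medium shifts a reaction energy by 1.0 kcal/mol and the difference within a pair by 0.5 kcal/mol, median sizes; in eight pairs out of ten the difference changes by at most 1.3 kcal/mol; a lower member can be named in the gas phase in 574 pairs: in the conductor-like model of acetonitrile the same member is lower in 505, the other in 8, and the call is too close in 61; this pair is one of the pairs counted for the class.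

If a pair is a new one of this class, carry the difference in the gas phase over unchanged; eight times out of ten the difference in the conductor-like model of acetonitrile lies within 1.3 kcal/mol of that; the lower member stays the lower in 505 of 574 pairs that can be ranked; one reaction energy alone shifts by 1.0 kcal/mol in the median, at least double the 0.5 kcal/mol of a difference; what is measured is the change of medium, not the error of the continuum model.

For this pair the rule is off by 0.4 kcal/mol, a miss within the 1.3 kcal/mol that covers eight pairs in ten; in the gas phase as in the conductor-like model of acetonitrile, the lower reaction energy belongs to the isopropyl member.

How often such an estimate holds was counted on some computed cases of the class; for further cases it may hold less often.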